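What sits on or next to the reacting atoms can be read straight off the drawing of the step, `C[C:6](C)=[CH:8]N.C[C:4](N)=[O:3]>>C[C:4]1(N)[O:3][C:6](C)(C)[CH:8]1N`. The class of this step gathers steps that start from two molecules, drawn from a public data set and recomputed alike, in each of which, as here, a carbon-carbon bond forms, a carbon-oxygen bond forms, a carbon-carbon double bond becomes a single bond and a carbon-oxygen double bond becomes a single bond. For the class it counts which bonds change and which of them share an atom, nothing else in the molecules; no member has more than 10 non-hydrogen atoms. One molecule is an enamine: C6 carries two methyl groups, and C8, at the other end of its double bond, carries an amino group and one hydrogen. The other molecule is acetamide, in which C4 carries a methyl group and an amino group and is double-bonded to O3. Each end of one double bond meets an end of the other: the amino-bearing C8 bonds to the carbonyl carbon C4, and the carbonyl oxygen O3 bonds to C6, the carbon with the two methyl groups. C4-C8 and O3-C6 are the new bonds, while C6-C8 drops to a single bond and C4-O3 drops to a single bond. At the saddle point the reacting atoms form a ring of four atoms. The product is an oxetane, a ring of four atoms running O3, C4, C8, C6. In it C4 bears the ring oxygen, a methyl group and an amino group; C6 bears the ring oxygen and two methyl groups; C8 bears two ring carbons, an amino group and one hydrogen. Barriers from the separated molecules, in electronic energy, in the gas phase, on geometries optimised at B3LYP-D3(BJ)/def2-SVP. The barrier of this step: 57.9 kcal/mol at B3LYP-D3(BJ)/def2-SVP; 59.0 kcal/mol at ωB97M-V/def2-TZVP; the move, +1.1 kcal/mol. For that change the class's median is +1.0 kcal/mol over 193 steps computed alike; eight of ten lie between -0.5 kcal/mol and +3.1 kcal/mol; this step lies inside that span. Here the allowance outweighs the class's median move, +1.0 kcal/mol; for a next step computed alike expect the barrier at ωB97M-V/def2-TZVP within 2.1 kcal/mol of its barrier at B3LYP-D3(BJ)/def2-SVP plus the class's median: in the class itself that held for eight of ten or more of the steps. This step's own barriers, 57.9 kcal/mol at B3LYP-D3(BJ)/def2-SVP and 59.0 kcal/mol at ωB97M-V/def2-TZVP, differ by 1.1 kcal/mol; the class's median added gives a sum of 58.9 kcal/mol, 0.1 kcal/mol away: within the allowance. The 193 steps counted include this step.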